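What the forecaster could see was limited to the drawn structures, the list of bonds that change, and the question asked; it saw no energy, no length and no bond order from the calculation. The reaction is `C=[C:7]=[CH:9][CH2:1]C.O=[C:3]=[NH:8]>>C=[C:7]([C:3](=O)[NH2:8])/[CH:9]=[CH:1]\C`. In it, partner A is `C=[C:7]=[CH:9][CH2:1]C`, which bears C1, H1, C7 and C9, and partner B is `[NH:8]=[C:3]=O`, which bears C3 and N8. Read off the drawing, C3-C7 forms, N8-H1 forms and C1-H1 breaks, while C7-C9 and C3-N8 drop to single bonds and C9-C1 rises to a double bond. The atoms C7, C9, C1, H1, N8 and C3 make up the ring of six reacting atoms at the transition state. The product is `C=C(/C=C\C)C(N)=O`, a diene bearing a primary amide group.

From these structures the forecaster reasoned that the central carbon of the cumulated system would attack the carbon of the other partner while the hydrogen passes to nitrogen around the ring. The forecaster thought that the methyl group next to the migrating hydrogen would ease the shift. It reasoned that a cumulated enophile of this kind should react with a barrier below that of an ordinary alkene partner, yet that the barrier should stay above that of a catalysed process. For the hydrogen, the forecaster pictured a transfer caught near its midpoint, and it expected the new bond to nitrogen to be the shorter of the two bonds to hydrogen. The forecaster argued that the energy released on forming the product would be balanced by the cost of disrupting the cumulated system, so that the transition state should be central.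

The geometry comes first. The optimised saddle point has a single imaginary frequency of 1017i cm-1, and the path runs in one stage. The carbon-carbon contact is found with C3-C7 measuring 2.00 Å at the transition state, against C3-C7 measuring 1.52 Å at the product end of the path. The bond that gives up the hydrogen starts with C1-H1 measuring 1.10 Å at the reactant end of the path and shows C1-H1 measuring 1.25 Å at the transition state. On this breaking bond, the forecast of 1.35 Å for C1-H1 came out 0.10 Å too long, which counts as a hit. The bond that receives the hydrogen appears with N8-H1 measuring 1.52 Å, and ends as N8-H1 measuring 1.01 Å at the product end of the path. The blind forecast of 1.30 Å for N8-H1 at the transition state came out 0.22 Å too short. The guess that the new bond to nitrogen would be the shorter of the two bonds to hydrogen does not hold. Within the imaginary mode, N8-H1 makes up 59% of the stretching of the three forming and breaking bonds in the imaginary mode, and C1-H1 makes up 36% of the stretching of the three forming and breaking bonds in the imaginary mode.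

The next question is how high the saddle point lies. A convention is needed for that: unless something else is named, an energy here is an electronic energy at ωB97M-V/def2-TZVP on geometries from B3LYP-D3(BJ)/def2-SVP in the gas phase, and a barrier is counted from the complex of the two partners. A decomposition is available from the separated molecules, in which the 31.5 kcal/mol of electronic energy to distort partner A, the 29.5 kcal/mol of electronic energy to distort partner B and the electronic interaction energy of -29.0 kcal/mol between them add up to the barrier of 32.0 kcal/mol in electronic energy above the separated molecules at B3LYP-D3(BJ)/def2-SVP in the gas phase. The electron flow between the fragments can be set beside this, and here a second convention applies: by bond order is meant the Wiberg bond order in the IAO basis, by charge the IAO charge, at B3LYP-D3(BJ)/def2-SVP. In the frontier orbitals, the gap from the HOMO of partner A to the LUMO of partner B at B3LYP-D3(BJ)/def2-SVP, 7.0 eV, is smaller than the gap from the HOMO of partner B to the LUMO of partner A at B3LYP-D3(BJ)/def2-SVP, 8.6 eV. At the saddle point, partner A has given up 0.22 e of charge at the transition state. Counted from the complex, the calculation arrives at a barrier in electronic energy above the complex of the two partners at ωB97M-V/def2-TZVP//B3LYP-D3(BJ)/def2-SVP in the gas phase that comes to 43.3 kcal/mol. Regarding this height, the blind forecast of 27.0 kcal/mol for the barrier in electronic energy above the complex of the two partners at ωB97M-V/def2-TZVP//B3LYP-D3(BJ)/def2-SVP in the gas phase came out 16.3 kcal/mol too low. Beyond the saddle point the path ends with a -25.8 kcal/mol reaction energy in electronic energy between the minima at the two ends of the path at ωB97M-V/def2-TZVP//B3LYP-D3(BJ)/def2-SVP in the gas phase.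

What remains is how far the bonds have come when the top is reached. For the carbon-carbon bond, C3-C7 has made 44% of its change in bond order at the transition state. For the two bonds to hydrogen, C1-H1 has made 40% of its change in bond order, and N8-H1 has made 31% of its change in bond order. Over the set, the three forming and breaking bonds have made 38% of their change in bond order on average. As to the position of the saddle point along the path, the blind forecast that the transition state would be central does not hold: the transition state is early.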